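`C/[N+:5]([O-:8])=[CH:4]/c1ccc(F)cc1.CC(=O)[C:3]#[CH:7]`

Ring first: at the saddle point the reacting atoms form a ring of five atoms, C3, C7, O8, N5 and C4, and the reaction around that ring is `C/[N+:5]([O-:8])=[CH:4]/c1ccc(F)cc1.CC(=O)[C:3]#[CH:7]>>CC(=O)[C:3]1=[CH:7][O:8][N:5](C)[C@H:4]1c1ccc(F)cc1`. The step drawn here, read from left to right, is a 1,3-dipolar cycloaddition of a nitrone to an alkyne.

Left-hand molecule. The nitrone is a chain of three reacting atoms, C4, N5 and O8. C4 is double-bonded to N5 and carries one hydrogen plus a phenyl ring with a fluorine para to the point of attachment. N5 carries a methyl group and the formal plus charge. O8 is singly bonded to N5, has nothing else attached, and carries the formal minus charge.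

Right-hand molecule. The alkyne is short: C3 and C7 share the triple bond. C7 is the terminal carbon and holds one hydrogen. C3 holds an acetyl group, with the carbonyl carbon attached directly to it, which makes this molecule a methyl ketone.

Now the bonds, with the ends paired as drawn. The new bond C4-C3 joins the carbon end of the nitrone to the acetyl-bearing alkyne carbon. The new bond O8-C7 joins the nitrone oxygen to the terminal alkyne carbon. Two bonds form, in the same step. C4-N5 drops to a single bond, and C3-C7 drops to a double bond. Outside the reacting atoms, the aryl ring, its fluorine, the methyl group on N5 and the acetyl group stay as they are.

New in the product is a neutral five-membered ring with nitrogen and oxygen adjacent and a carbon-carbon double bond between C3 and C7. C3 bears the acetyl group, C7 its hydrogen, N5 the methyl group, and C4 is now a saturated stereocentre, drawn with a defined configuration, holding its hydrogen and the fluorophenyl ring.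

B3LYP-D3(BJ)/def2-SVP for energies, geometries and harmonic frequencies alike, ideal gases at 298.15 K and 1 atm each; in this class two molecules meet at the saddle point, and barriers count from the separated molecules. From electronic to Gibbs free energy a barrier adds three changes: zero-point energy, thermal enthalpy, and entropy times minus the temperature. In electronic energy 4.1 kcal/mol, in free energy 17.7 kcal/mol: this reaction's correction comes to +13.6 kcal/mol. The entropy term alone comes to +12.9 kcal/mol: at the saddle point two molecules move as one unit, and free motion has turned into vibration. 201 reactions of the class are counted: their median correction is +13.1 kcal/mol, and four of five run from +12.0 kcal/mol to +14.2 kcal/mol; here it lies inside that range. Adding 13.1 kcal/mol to the electronic barrier of each of these reactions gave the one in free energy to within 1.1 kcal/mol in at least four cases in five: the margin to keep. Here: 4.1 kcal/mol plus 13.1 kcal/mol makes 17.2 kcal/mol, against 17.7 kcal/mol computed: 0.5 kcal/mol apart, inside the margin.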